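`[RhH2+:5]<-1<-2(<-[P:1](CCC[P:3]2(c2ccccc2)c2ccccc2)(c2ccccc2)c2ccccc2)(<-[OH]C)<-[CH2:6]=[CH:4]1[C@@H]1CC(=C[C@H]([C@@H]1NC(C)=O)OC(C)C)C(=O)O`

Next to Rh5 sit H5, a further hydrogen and the alkene C4-C6, whose inner carbon C4 bears a cyclohexene ring carrying acetamido, isopropoxy and carboxylic acid groups. The step runs as follows: `[RhH2+:5]<-1<-2(<-[P:1](CCC[P:3]2(c2ccccc2)c2ccccc2)(c2ccccc2)c2ccccc2)(<-[OH]C)<-[CH2:6]=[CH:4]1[C@@H]1CC(=C[C@H]([C@@H]1NC(C)=O)OC(C)C)C(=O)O>>[RhH+:5]<-1([C@H:4]([CH3:6])[C@@H]2CC(=C[C@@H](OC(C)C)[C@@H]2NC(C)=O)C(O)=O)(<-[OH]C)<-[P:1](c2ccccc2)(CCC[P:3]1(c1ccccc1)c1ccccc1)c1ccccc1`. The step is a hydride shift from a cationic rhodium dihydride to the end carbon of a bound alkene. At the start Rh5 bears bis(diphenylphosphino)propane and methanol. The origin of both geometries and energies is OrbMol v2 (a neural network potential). The alkene starts lined up with the bond from Rh5 to H5, so no turn is in the barrier.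

A forecast was made beforehand from the drawing, the kind of step and a note on the starting form, with no number in hand. The forecaster judged the metal electron-poor and took the migration to need little reorganisation, with H5 merely sliding across a four-centre arrangement onto C6 as C4 tightened onto Rh5, a kind of shift that on such metals tends to be easy and downhill, helped by strong donation from the other ligands. The diphosphine, with its wide bite and its phenyl rings, seemed to push the alkene toward the hydride and to favour fewer ligands on the metal, which was thought to trim the barrier a little, while methanol looked like a weak, labile spectator that might shift or form a weak contact with nearby groups. Against this, the forecaster noted that delivery to the terminal C6 forced the metal onto the substituted C4, which carries the ring, giving a crowded secondary alkyl beside the phenyl groups. That secondary centre could ease developing positive character, but the strain was judged to add to the barrier, and the acetamido and isopropoxy groups added bulk while perhaps offering the gas-phase cation some weak contacts. The forecaster therefore settled on a small but real barrier and an early to middling saddle point, with Rh5-H5 stretched only a little, the hydrogen staying near the metal throughout the migration.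

OrbMol v2 was fitted to ωB97M-V/def2-TZVPD; a small network taught at this level on like steps corrected the electronic energies. The complex holds a single positive charge overall, and the counterion was left out. The zero is the starting minimum, in gas-phase electronic energy. The path crosses a saddle point 3.4 kcal/mol above the start. The barrier is that of a single starting conformer. The guess for the barrier, 7.0 kcal/mol, turned out 3.6 kcal/mol too high. The electronic energies contain no zero-point energy, and a hydrogen moves in this step. Forms with the ligands rearranged were not computed. End minus start comes to -0.8 kcal/mol, and the two count as level.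

The geometry follows H5 on its way to C6. C6-H5 forms, and Rh5-H5 and Rh5-C6 pass into an agostic contact. Rh5-H5 measures 1.61 Å at the saddle point, against 1.56 Å at the start and 1.81 Å at the end. For Rh5-H5 at the saddle point the forecast was 1.68 Å, 0.07 Å too long. Rh5-C6 comes to 2.24 Å in the transition state, against 2.31 Å at the start and 2.30 Å at the end. C4-C6 measures 1.42 Å at the transition state, against 1.37 Å at the start and 1.49 Å at the end. At the transition state Rh5-C4 is 2.17 Å, at the end 2.08 Å. Rh5-P3 runs from 2.40 Å at the start to 2.35 Å in the transition state and to 2.26 Å at the end. At the transition state Rh5-P1 comes to 2.32 Å; it is 2.27 Å at the start and 2.37 Å at the end. The angle C4-Rh5-H5 reads about 80° in the transition state, against about 100° at the start and 70° at the end. No length is given for C6-H5 in the transition state, where the method is less sure. C6-H5 is 1.20 Å at the end. At the end H5 and C6 are held by Rh5 in an agostic contact that is not drawn.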